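One group is all that separates these two reactions: the 2-furyl group on the methylene carbon of the aldehyde `O=CCc1ccco1` is swapped for the fluoro group in `O=CCF`. The other partner is `CCc1ccco1` in both cases. Drawn out for the 2-furyl member, the reaction is `CC[c:6]1o[cH:2][cH:7][cH:3]1.c1coc(C[CH:9]=[O:1])c1>>CC[C@@:6]12O[C@@H:2]([CH:7]=[CH:3]1)[C@@H:9](Cc1ccco1)[O:1]2`, and the fluoro member is drawn the same way at the reacting atoms.

Reading the drawing as a synthetic chemist, I see two bonds form, C2-C9 and C6-O1. C9 is the carbonyl carbon and O1 its oxygen. C7-C3 rises to a double bond, while C2-C7, C3-C6 and C9-O1 drop to single bonds. At the transition state the reacting atoms form a ring of six atoms, endo in both members.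

The changed group stands on no reacting atom. It sits on the methylene carbon bonded to C9, one atom away from a carbon that gains a bond. What does that swap do to the barrier? Which new bond has come further in each member? What happens at C9, and where does the step end?

Before any energies, one convention: unless the sentence names something else, read every energy as electronic energy at ωB97M-V/def2-TZVP on geometries from B3LYP-D3(BJ)/def2-SVP in the gas phase and every barrier as measured from the separated molecules. In the calculation, going from the 2-furyl member to the fluoro member lowers the barrier in electronic energy above the separated molecules at ωB97M-V/def2-TZVP//B3LYP-D3(BJ)/def2-SVP in the gas phase by 1.1 kcal/mol, from 18.8 kcal/mol to 17.7 kcal/mol.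

Now the transition states, and for these, the charges are IAO charges and the bond orders are of Wiberg's kind, in the IAO basis, at B3LYP-D3(BJ)/def2-SVP. The methylene with the changed group is bonded to C9. The bond to ask about is therefore C2-C9, and then C6-O1, at the oxygen of the same carbonyl. C2-C9 is further along than C6-O1 at the transition state of the 2-furyl member, and at the transition state of the fluoro member, C2-C9 is further along than C6-O1. Along the path, the transition state is central in both members. Turning to the progress of the bonds and the other reacting atoms, the two members are about the same in the mean share of their change in bond order that the two forming bonds have made, the charge on C2, the charge on C6, the charge on O1 and the synchronicity, all at the transition state.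

At the carbon next to the changed group, the calculation has C9 with a charge of 0.14 e at the transition state of the 2-furyl member and C9 with a charge of 0.12 e at the transition state of the fluoro member.

At the end of the step, the reaction energy in electronic energy between the separate, relaxed molecules of the two sides at ωB97M-V/def2-TZVP//B3LYP-D3(BJ)/def2-SVP in the gas phase for the 2-furyl member, -3.2 kcal/mol, and that for the fluoro member, -3.3 kcal/mol, are about the same.

A second pair of barriers closes the comparison: the barrier in electronic energy above the separated molecules at B3LYP-D3(BJ)/def2-SVP in the gas phase for the fluoro member, 15.7 kcal/mol, is lower than that for the 2-furyl member, 17.7 kcal/mol.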